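`C[C@@H:8]1[N:9]=[N:3][CH2:2][CH:6]=[C:5]1C(F)(F)F`

Start with what sits where on the ring. C8 carries a methyl group and one hydrogen, and it is bonded to N9. C2, on the other side, is a plain methylene bonded to N3. The trifluoromethyl group sits on C5, right next to C8, and C6 beside it carries one hydrogen. Going around from C8, the ring runs N9, N3, C2, C6, C5 and back to C8. The ring has six members. N3 and N9 are joined by a double bond, and C5-C6 is the other double bond of the ring.

The reaction as drawn is `C[C@@H:8]1[N:9]=[N:3][CH2:2][CH:6]=[C:5]1C(F)(F)F>>C/[CH:8]=[C:5](\C(F)(F)F)[CH:6]=[CH2:2].[N:9]#[N:3]`. The step drawn here, read from left to right, is a retro-Diels-Alder loss of dinitrogen from a 3,6-dihydropyridazine to a diene.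

Bond by bond, C8-N9 and C2-N3 break. C8-C5 and C6-C2 rise to double bonds, N3-N9 rises to a triple bond, and C5-C6 drops to a single bond. On the right-hand side, C8 and C2 are the two ends of the diene, with the methyl group still on C8 and the trifluoromethyl group still on C5. N3 and N9 leave as dinitrogen.

From the structures alone, a forecaster would expect one passage over a single transition state, with no intermediate along the way. The forecaster reasoned that six electrons would move in a cycle. The forecaster reasoned that dinitrogen would be so stable a product that the step should run strongly downhill. The forecaster judged that C8 and C2 would behave differently. It reasoned that the methyl group on C8 should stabilise radical or cationic character from a stretching bond better than the bare methylene at C2 could. It concluded that C8-N9 would change before C2-N3. The forecaster reasoned that so much released energy should place the transition state early. The forecaster guessed the height of the barrier from the mild heating that it mistakenly thought rings of this kind would need; they typically lose dinitrogen well below room temperature.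

Now to the calculation. Barriers are counted from the minimum at the reactant end of the path; unless something else is named they are given in electronic energy, in the gas phase, at B3LYP-D3(BJ)/def2-SVP. By bond order is meant the Wiberg bond order in the IAO basis.

The bonds to keep an eye on are the two that must break, C8-N9 and C2-N3. At 3% of the stretch of the path in which the bonds change the electronic energy at B3LYP-D3(BJ)/def2-SVP in the gas phase is 2.5 kcal/mol above the minimum at the reactant end of the path, with C8-N9 at 1.60 Å (bond order 0.86), C2-N3 at 1.58 Å (0.88).

Next comes the look of the whole energy curve. How many humps does the path have? The blind forecast that the path would run in one stage holds: the path has a single stage.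

Where along the way is the top of that hump? The transition state comes at 27% of the stretch of the path in which the bonds change. The blind forecast that the transition state would be early holds: judged by how far the bond changes have come, the transition state is early.

And how high is it? The calculation gives a barrier of 8.4 kcal/mol in electronic energy above the minimum at the reactant end of the path at B3LYP-D3(BJ)/def2-SVP in the gas phase. The second level gives a barrier of 11.4 kcal/mol in electronic energy above the minimum at the reactant end of the path at ωB97M-V/def2-TZVP//B3LYP-D3(BJ)/def2-SVP in the gas phase. For the height, the blind forecast of 26.0 kcal/mol for the barrier in electronic energy above the minimum at the reactant end of the path at B3LYP-D3(BJ)/def2-SVP in the gas phase came out 17.6 kcal/mol too high.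

Which of the two carbon-nitrogen bonds goes first? At the transition state, C2-N3 and C8-N9 are about equally far along. On the sequence, the blind forecast that C8-N9 would change before C2-N3 along the path does not hold: along the path C2-N3 and C8-N9 change together. C8-N9 is half changed at 34% of the stretch of the path in which the bonds change, and C2-N3 is half changed at 34% of that stretch.

Past the top, the same two bonds remain the thing to watch. What is left of them at the far side of the stretch? At 97% of the stretch of the path in which the bonds change the electronic energy at B3LYP-D3(BJ)/def2-SVP in the gas phase is 20.4 kcal/mol below the minimum at the reactant end of the path, with C8-N9 at 2.47 Å (bond order 0.05), C2-N3 at 2.57 Å (0.05). The point at 97% of that stretch is not the path's end: its energy stands 9.8 kcal/mol above the minimum at the product end of the path. The step has a reaction energy of -30.2 kcal/mol in electronic energy between the minima at the two ends of the path at B3LYP-D3(BJ)/def2-SVP in the gas phase.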